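One pair of molecules stands at the start of both paths: the alkyne `COc1ccc([C:3]#[CH:7])cc1` and the sulfur compound `C[S:6][OH:9]`. In the alkyne, C3 carries the ring with its methoxy group, and C7 is the terminal carbon, with one hydrogen of its own. In the other molecule, S6 carries a methyl group and O9, and O9 carries H9. The fork lies in which alkyne carbon takes sulfur and which takes H9. One path is drawn as `COc1ccc([C:3]#[CH:7])cc1.C[S:6][OH:9]>>COc1ccc([C:3](=[CH2:7])[S@@:6](C)=[O:9])cc1`: C3-S6 forms, C7-H9 forms and O9-H9 breaks. The other is drawn as `COc1ccc([C:3]#[CH:7])cc1.C[S:6][OH:9]>>COc1ccc(/[CH:3]=[CH:7]/[S@:6](C)=[O:9])cc1`: C7-S6 forms, C3-H9 forms and O9-H9 breaks. Both products keep the oxygen and the methyl group on sulfur. Three things are open. What do the two saddle points look like, how high do they stand, and in what do they differ?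

Take the path that joins S6 to C3. On this path H9 travels from O9 to C7, and the saddle point has C7-H9 at 1.43 Å and C3-S6 at 2.43 Å and O9-H9 at 1.17 Å at the transition state of the sulfur at more substituted carbon path.

What of the path that joins S6 to C7? There H9 travels from O9 to C3, and the optimised structure has C3-H9 at 1.48 Å and C7-S6 at 2.33 Å and O9-H9 at 1.15 Å at the transition state of the sulfur at less substituted carbon path.

Now for the heights of these two structures. The level is ωB97M-V/def2-TZVP//B3LYP-D3(BJ)/def2-SVP in the gas phase and the energies are given in electronic energy, unless something else is named; a barrier is counted from the separated molecules. Set side by side, going from the sulfur at more substituted carbon path to the sulfur at less substituted carbon path raises the barrier in electronic energy above the separated molecules at ωB97M-V/def2-TZVP//B3LYP-D3(BJ)/def2-SVP in the gas phase by 2.3 kcal/mol, from 12.7 kcal/mol to 15.0 kcal/mol. At this fork, the sulfur at more substituted carbon path is favoured over the sulfur at less substituted carbon path, of the paths computed.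

In what do the two saddle points differ, bond by bond? The bond orders are of Wiberg's kind, in the IAO basis, at B3LYP-D3(BJ)/def2-SVP. The two paths are about the same in the O9-H9 distance and the mean share of their change in bond order that the three forming and breaking bonds have made, all at the transition state.

How evenly do the three bonds change on each path? The synchronicity at the transition state of the sulfur at less substituted carbon path, 0.90, is smaller than that at the transition state of the sulfur at more substituted carbon path, 0.99.

Next comes the hydrogen in transit, which has one bond to give up and one to make on either path. How do those two bonds stand against each other at the saddle points? At the transition state of the sulfur at more substituted carbon path, O9-H9 and C7-H9 are about equally far along, and O9-H9 and C3-H9 are about equally far along at the transition state of the sulfur at less substituted carbon path.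

The two paths end in different molecules. One is `C=C(c1ccc(OC)cc1)[S@@](C)=O`, with sulfur on the carbon that carries the ring and a terminal methylene end. The other is `COc1ccc(/C=C/[S@](C)=O)cc1`, with sulfur on the terminal carbon and one hydrogen on each carbon of the double bond. How do the two compare in energy? The reaction energy in electronic energy between the separate, relaxed molecules of the two sides at ωB97M-V/def2-TZVP//B3LYP-D3(BJ)/def2-SVP in the gas phase on the sulfur at more substituted carbon path, -31.3 kcal/mol, and that on the sulfur at less substituted carbon path, -31.2 kcal/mol, are about the same.

The same two saddle points have a further pair of energies, from the method that produced their geometries. The barrier in electronic energy above the separated molecules at B3LYP-D3(BJ)/def2-SVP in the gas phase on the sulfur at more substituted carbon path, 6.3 kcal/mol, is lower than that on the sulfur at less substituted carbon path, 9.5 kcal/mol.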